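`C[C:8]1(C)[C:1](=O)[O:2][C@@H:3]1C1OCCO1`

Which groups sit on the reacting atoms? C8 carries two methyl groups. C3 carries one hydrogen and a dioxolane ring. C1 is a carbonyl carbon bonded to C8 and to O2, and O2 is bonded to C3. The lactone ring of the reactant has four members.

What happens to these atoms? The step as drawn is `C[C:8]1(C)[C:1](=O)[O:2][C@@H:3]1C1OCCO1>>C[C:8](C)=[CH:3]C1OCCO1.O=[C:1]=[O:2]`. The step drawn here, read from left to right, is a loss of carbon dioxide from a beta-lactone ([2+2] cycloreversion to an alkene). The bonds C8-C1 and C3-O2 break. C8-C3 rises to a double bond, and O2-C1 rises to a double bond in the carbon dioxide.

What might one foresee from the structures alone? The forecaster pictured a single cyclic transition state with positive charge building on C3. The forecaster mistakenly thought that the oxygen lone pairs of the dioxolane ring should help to carry that charge, but the saturated acetal carbon keeps them out of conjugation with C3. The two methyl groups on C8 should stabilize the forming alkene. The forecaster concluded that both effects should bring the barrier somewhat below that of an unsubstituted beta-lactone. The forecaster expected the new carbon dioxide to make the step clearly downhill. It reasoned that exchanging two single bonds for a pi bond and a carbonyl would limit the gain.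

How high is the climb? Barriers are counted from the reactant at its lowest located minimum; unless something else is named they are given in electronic energy, in the gas phase, at ωB97M-V/def2-TZVP//B3LYP-D3(BJ)/def2-SVP. The calculation arrives at a barrier in electronic energy above the reactant at its lowest located minimum at ωB97M-V/def2-TZVP//B3LYP-D3(BJ)/def2-SVP in the gas phase that comes to 44.0 kcal/mol. The blind forecast of 33.0 kcal/mol for the barrier in electronic energy above the reactant at its lowest located minimum at ωB97M-V/def2-TZVP//B3LYP-D3(BJ)/def2-SVP in the gas phase was 11.0 kcal/mol too low.

What happens to that figure once the molecule vibrates? The first correction is the vibration that remains at absolute zero. It brings a barrier in electronic energy with zero-point energy above the reactant at its lowest located minimum at ωB97M-V/def2-TZVP//B3LYP-D3(BJ)/def2-SVP in the gas phase that comes to 41.3 kcal/mol. The thermal terms are next, and with them the step shows a barrier in enthalpy above the reactant at its lowest located minimum at ωB97M-V/def2-TZVP//B3LYP-D3(BJ)/def2-SVP in the gas phase that comes to 41.6 kcal/mol. The next rung of the ladder is a barrier in free energy (harmonic, 1 atm) above the reactant at its lowest located minimum at ωB97M-V/def2-TZVP//B3LYP-D3(BJ)/def2-SVP in the gas phase that comes to 41.1 kcal/mol.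

Does the handling of the soft vibrations matter? Treated by the alternative scheme, they leave a barrier in free energy (low modes after Grimme, 1 atm) above the reactant at its lowest located minimum at ωB97M-V/def2-TZVP//B3LYP-D3(BJ)/def2-SVP in the gas phase that comes to 41.0 kcal/mol.

What about the reference state? The standard state of a free energy names the pressure or concentration to which every species is referred, and for dissolved species that reference is a concentration. On the molar reference the calculation has a barrier in free energy (harmonic, 1 M) above the reactant at its lowest located minimum at ωB97M-V/def2-TZVP//B3LYP-D3(BJ)/def2-SVP in the gas phase that comes to 41.1 kcal/mol. Beside it stands a barrier in free energy (low modes after Grimme, 1 M) above the reactant at its lowest located minimum at ωB97M-V/def2-TZVP//B3LYP-D3(BJ)/def2-SVP in the gas phase that comes to 41.0 kcal/mol.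

Where does the step lead? The path ends at a reaction energy in electronic energy between the minima at the two ends of the path at ωB97M-V/def2-TZVP//B3LYP-D3(BJ)/def2-SVP in the gas phase that comes to -12.2 kcal/mol. A second reading of the same path gives a reaction energy in electronic energy between the minima at the two ends of the path at B3LYP-D3(BJ)/def2-SVP in the gas phase that comes to -14.5 kcal/mol. The final figure is a reaction energy in electronic energy between the separate, relaxed molecules of the two sides at ωB97M-V/def2-TZVP//B3LYP-D3(BJ)/def2-SVP in the gas phase that comes to -7.2 kcal/mol. The blind forecast of -19.0 kcal/mol for the reaction energy in electronic energy between the separate, relaxed molecules of the two sides at ωB97M-V/def2-TZVP//B3LYP-D3(BJ)/def2-SVP in the gas phase was 11.8 kcal/mol too low.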